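`C[C@H:4](C=O)[CH2:5][N+:7](C)(C)[O-:9]>>C[C:4](C=O)=[CH2:5].C[N:7](C)[OH:9]`

`C[C@@H:4](C(F)(F)F)[CH2:5][N+:7](C)(C)[O-:9]>>C[C:4](C(F)(F)F)=[CH2:5].C[N:7](C)[OH:9]`

Read from left to right, both reactions drawn here are of one class: each is a Cope elimination.

One swap separates the two structures: the formyl member carries a formyl group on C4, and the trifluoromethyl member carries a trifluoromethyl group on that atom. The connectivity of the rest is the same. Each reactant is a tertiary amine oxide. N7 holds two methyl groups and the formal plus charge, and it is bonded to O9, which has the formal minus charge. The fourth substituent on N7 is the methylene carbon C5, and C5 is bonded to C4. Besides the swapped group, C4 holds a methyl group, C5 and the hydrogen H4.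

Bond changes, for both members: H4-O9 forms, while H4-C4 and C5-N7 break. C4-C5 rises to a double bond. Note for later: the swapped group sits directly on C4, one of the reacting atoms. Each reaction gives two products. One is an alkene with C5 as its methylene end and with the methyl group and the swapped group on C4. The other, common to both members, is dimethylhydroxylamine, with the former H4 on O9 and N7 neutral.

The energies at both levels rest on the geometries optimised at B3LYP-D3(BJ)/def2-SVP; electronic energy and the gas phase apply to every barrier here; either member's barrier starts from the reactant at its lowest located minimum; two barriers that lie 1.0 kcal/mol or less apart count as too close to call.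

At B3LYP-D3(BJ)/def2-SVP, the formyl member has a barrier of 8.7 kcal/mol and the trifluoromethyl member one of 15.8 kcal/mol: the formyl member has the lower barrier, by 7.1 kcal/mol.

The barriers at ωB97M-V/def2-TZVP are 12.4 kcal/mol for the formyl member and 23.5 kcal/mol for the trifluoromethyl member, a gap of 11.1 kcal/mol with the formyl member as the lower.

The barriers move by +3.7 kcal/mol for the formyl member and by +7.7 kcal/mol for the trifluoromethyl member between B3LYP-D3(BJ)/def2-SVP and ωB97M-V/def2-TZVP; taken as the trifluoromethyl member's barrier less the formyl member's, the gap is +7.1 kcal/mol at B3LYP-D3(BJ)/def2-SVP and +11.1 kcal/mol at ωB97M-V/def2-TZVP, a move of 4.0 kcal/mol.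

Across 64 counted pairs of 80 reactions in this class, the same change of level moves a barrier by 9.1 kcal/mol in the median and a pair's gap by 1.9 kcal/mol, sizes without sign; eight of ten gaps move by 2.8 kcal/mol or less; the order that is called at B3LYP-D3(BJ)/def2-SVP, in 56 pairs, stands at ωB97M-V/def2-TZVP in 42, is turned round in none and is too close to call in 14; this pair is one of those counted.

Turning to a further pair of the class, take the gap at B3LYP-D3(BJ)/def2-SVP as the estimate of the gap at ωB97M-V/def2-TZVP, usually to within 2.8 kcal/mol; a barrier by itself moves by 9.1 kcal/mol in the median, at least twice as far as a gap (1.9 kcal/mol); what is counted is what the change of level does to a pair's gap, not the error of either level.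

This pair's own move of the gap, 4.0 kcal/mol, lies beyond the 2.8 kcal/mol that covers eight cases of ten; and the order stands: the lower barrier is the formyl member's at B3LYP-D3(BJ)/def2-SVP and at ωB97M-V/def2-TZVP.

How often such an estimate holds was counted on some computed cases of the class; for further cases it may hold less often.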